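The question: for the step `O1[C@H](n2c(=O)[nH]c(cc2[CH:3]=[O:2])=O)[C@@H](O)[C@H]([C@@H]1CO)O.O=[C:11]([OH:6])[C@H]1[N:10](CCC1)/[CH:1]=[CH:9]\C>>[C@@H]1(O[C@@H](CO)[C@H](O)[C@@H]1O)n1c(cc([nH]c1=O)=O)[C@@H:3]([OH:2])[C@H:9](/[CH:1]=[N+:10]1/[C@H]([C:11](=O)[O-:6])CCC1)C`, what is the barrier, and how long are the bonds C3-C9 and H6-O6 at the saddle point?

The forecaster could see these structures and the bonds that change, with the level and the medium; it could see no number of the calculation. The change drawn is an addition of a proline enamine to an aldehyde. In the reactants, C3 is the formyl carbon on the uracil ring and O2 is its oxygen. C9 and C1 are the two carbons of the enamine double bond: C9 bears the methyl group and C1 bears the ring nitrogen N10. H6 is the acid proton on O6 of the carboxylic acid group. In the product, C3 is bonded to C9 and O2-C3 becomes a single bond, with the former H6 now on O2. C1-C9 drops to a single bond, N10-C1 becomes a double bond, N10 carries a positive formal charge, and the acid group has become a carboxylate.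

The forecaster pictured C9 attacking C3 while the acid delivered H6 to O2 in one cyclic transition state. The forecaster reasoned that the uracil ring would make the aldehyde more electrophilic than an ordinary aliphatic one. It reasoned that charge separation would be costly in the gas phase, so the proton transfer would have to run along with carbon-carbon bond formation. The forecaster assumed that a weak contact from the acid to O2 would hold the reactants together and would largely remain at the saddle point. Acid assistance and the activated aldehyde should keep the barrier low, while lost conjugation and charge separation should keep it from vanishing. The forecaster expected the forming C3-C9 bond to be typical of an enamine addition to an acid-activated carbonyl and slightly long because of the activated electrophile. The forecaster expected H6-O6 to be clearly stretched, with the proton moved well toward O2 as negative charge built up there.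

The source of both geometries and energies is a neural network potential, OrbMol v2. The scale is gas-phase electronic energy, from the complex of both partners.

For this step the computation yields a barrier of 10.8 kcal/mol. The blind forecast of 10.0 kcal/mol for the barrier came out 0.8 kcal/mol too low. The step comes with a -2.7 kcal/mol reaction energy, from one end of the path to the other. Only one starting conformer and arrangement of the partners was followed.

Now the carbon-carbon bond. The optimised transition state has C3-C9 at 2.00 Å in the transition structure. The guess of 1.95 Å for C3-C9 ended up 0.05 Å too short. The product carries a C3-C9 separation of 1.57 Å at the path's end.

The Wiberg bond orders stem from GFN2-xTB. The new bond shows a C3-C9 bond order of 0.38 in the transition structure. The enamine unit has a C1-C9 bond order of 1.35 and an N10-C1 bond order of 1.43. The aldehyde carbon and its oxygen have an O2-C3 bond order of 1.46. In the carboxyl group the saddle point shows an O6-C11 bond order of 1.22.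

That leaves the proton H6, which has an O2-H6 bond order of 0.11 and an H6-O6 bond order of 0.72. In the reactant picture H6 is bonded to O6, with H6-O6 of length 0.98 Å at the reactant end. In the product picture H6 is bonded to O2, with an O2-H6 separation of 0.99 Å at the path's end. At the saddle point, H6-O6 at the saddle, 1.01 Å, is shorter than O2-H6, 1.56 Å. The blind forecast of 1.20 Å for H6-O6 in the transition structure lay 0.19 Å too long. The potential stands in for ωB97M-V with def2-TZVPD. The energy of the saddle point was lowered by three tenths of a kcal/mol, a correction fitted to DFT on related steps. The electronic energies hold no zero-point energy, while a hydrogen moves in this step.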